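The forecaster thought of a chain of three nitrogens with a positive centre and two outer ends, facing a terminal alkyne. The step as drawn is `C/[N:9]=[N+:6](\C)[N-:2]C.N#CC[C:8]#[CH:5]>>C[N:9]1[N:6](C)[N:2](C)[C:8](CC#N)=[CH:5]1`. The step drawn here, read from left to right, is a 1,3-dipolar cycloaddition of an azimine to an alkyne. Partner A is `C/[N:9]=[N+:6](\C)[N-:2]C`, which bears N2, N6 and N9, and partner B is `[CH:5]#[C:8]CC#N`, which bears C5 and C8. N9 is doubly bonded to N6, which bears the formal positive charge, and N2 carries the formal negative charge. Each of the three nitrogens carries a methyl group. C5 is the terminal carbon of the triple bond and C8 the internal one, which carries the cyanomethyl group. In the product, N9-C5 and N2-C8 are new bonds that close a five-membered ring of three methylated nitrogens and two carbons, and a carbon-carbon double bond remains in it, while N9-N6 has dropped to a single bond.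

The forecaster reasoned that partner A had a high-lying filled orbital and should donate into partner B. It judged that a reactive partner A and a small partner B should make the step facile. The forecaster mistakenly reasoned that the formally anionic N2 should be the more nucleophilic end of partner A, when in fact N2 and N9 are substituted alike and share the negative charge by resonance. The forecaster argued that the cyanomethyl group should make C8 the harder end to reach. It expected N2-C8 to form more slowly than N9-C5 and to be the longer of the two distances at the transition state. The forecaster concluded that both forming distances should lie between those of reactant and product and that the transition state should be central.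

The optimised saddle point has N9-C5 at 2.09 Å at the transition state. The forecast of 2.18 Å for N9-C5 was 0.09 Å too long, which counts as a hit. Across the other end of the ring, the calculation has N2-C8 at 2.17 Å. The forecast of 2.30 Å for N2-C8 was 0.13 Å too long, which counts as a hit. For comparison, the closed ring has N9-C5 at 1.39 Å at the product end of the path and N2-C8 at 1.45 Å.

Charges are IAO charges and bond orders are Wiberg bond orders in the IAO basis, at B3LYP-D3(BJ)/def2-SVP. How far have the bonds come? The saddle point carries a bond order of 0.38 for N9-C5 at the transition state and a bond order of 0.33 for N2-C8. Within the partners, the same point shows a bond order of 1.29 for N9-N6, a bond order of 2.46 for C5-C8 and a bond order of 1.31 for N6-N2. In progress along the path, N9-C5 has covered 34% of the way to its product bond order, and N2-C8 has covered 33% of the way to its product bond order. The blind forecast that the transition state would be central does not hold: this is an early transition state. At the transition state, N9-C5 and N2-C8 are about equally far along, and the path runs in one stage.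

On the orbitals of the two partners, the gap from the HOMO of partner A to the LUMO of partner B at B3LYP-D3(BJ)/def2-SVP, 5.6 eV, is smaller than the gap from the HOMO of partner B to the LUMO of partner A at B3LYP-D3(BJ)/def2-SVP, 7.6 eV. As for the charge, partner A has given up 0.11 e of charge at the transition state, and partner B has taken up 0.11 e of charge at the transition state.

The energy of the step comes next. The setting, unless another is named: electronic energy, B3LYP-D3(BJ)/def2-TZVP//B3LYP-D3(BJ)/def2-SVP, the gas phase, with a barrier measured from the separated molecules. Bending the partners has its price: the electronic distortion energy of partner A at B3LYP-D3(BJ)/def2-SVP in the gas phase, 18.6 kcal/mol, is larger than that of partner B, 11.7 kcal/mol. Against that price stands an electronic interaction energy of -18.6 kcal/mol between the two distorted partners at the transition state at B3LYP-D3(BJ)/def2-SVP in the gas phase. From end to end, the step has a -49.1 kcal/mol reaction energy at B3LYP-D3(BJ)/def2-TZVP//B3LYP-D3(BJ)/def2-SVP in the gas phase, in electronic energy, between the separate, relaxed molecules of the two sides. As for the height of the saddle point, the barrier in electronic energy above the separated molecules in the gas phase, always with the saddle point and the minima on both sides as optimised at B3LYP-D3(BJ)/def2-SVP, comes to 11.6 kcal/mol at B3LYP-D3(BJ)/def2-SVP, 10.7 kcal/mol at B3LYP-D3(BJ)/6-31G(d), 12.1 kcal/mol at M06-2X/6-31G(d), 10.1 kcal/mol at PBE0-D3(BJ)/def2-SVP and 15.8 kcal/mol at B3LYP-D3(BJ)/def2-TZVP. The blind forecast of 13.0 kcal/mol for the barrier in electronic energy above the separated molecules at B3LYP-D3(BJ)/def2-TZVP//B3LYP-D3(BJ)/def2-SVP in the gas phase was 2.8 kcal/mol too low.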